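The bonds to be made and broken, named by their atom labels, can be read from the step as drawn: `C#[C:8][NH:6][C:4](O)=[O:5]>>[H]/[N:6]=[C:4](\O)[O:5][C:8]#C`. Sorted by what happens to the bonds, this step stands with steps that start from one molecule, from two public data sets, recomputed alike, in which likewise a carbon-oxygen bond forms, a carbon-nitrogen bond breaks, a carbon-nitrogen single bond becomes a double bond and a carbon-oxygen double bond becomes a single bond. Of a structure only the changing bonds, and which of them have an atom in common, decide on membership; 10 non-hydrogen atoms is the largest member's size.

The bond to be made is C8-O5 and the bond to be broken is N6-C8, with C8 common to both. The reactant is a carbamic acid with an ethynyl group on its nitrogen. N6 stands between two carbons, C8 and the carboxyl carbon C4, and bears one hydrogen. C8 is the inner carbon of the ethynyl group, joined by a triple bond to a terminal carbon that bears one hydrogen. C4 carries the carbonyl oxygen O5, a hydroxyl group and N6. The ethynyl group changes its point of attachment from the nitrogen to the carbonyl oxygen. N6-C4 rises to a double bond, and C4-O5 drops to a single bond. At the saddle point the reacting atoms C8, N6, C4 and O5 form a ring of four atoms. In the product, O5 is a bridge between C4 and the ethynyl group, N6 bears its hydrogen and a double bond to C4, and C4 bears that doubly bonded nitrogen and two singly bonded oxygens, one of them the hydroxyl group.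

Electronic energies in the gas phase, barriers from the minimum at the reactant end of the path; both levels on geometries from B3LYP-D3(BJ)/def2-SVP. From B3LYP-D3(BJ)/def2-SVP to ωB97M-V/def2-TZVP this step's barrier goes from 74.8 kcal/mol to 73.2 kcal/mol: by -1.6 kcal/mol. Among the 122 steps of its class computed alike the median move is -1.3 kcal/mol; between -2.6 kcal/mol and +2.0 kcal/mol lie eight of ten: this step lies inside that span. The class's median move, -1.3 kcal/mol, is smaller than the allowance, so it is the allowance that counts; for a next step of this class computed alike, add the class's median to its barrier at B3LYP-D3(BJ)/def2-SVP and allow 3.3 kcal/mol either way for the barrier at ωB97M-V/def2-TZVP: eight of ten or more of the counted steps lay inside. Taken as it is, this step's barrier at B3LYP-D3(BJ)/def2-SVP misses the one at ωB97M-V/def2-TZVP by 1.6 kcal/mol; with the median added it reads 73.5 kcal/mol and misses by 0.3 kcal/mol: within the allowance. This step is one of the 122 steps counted.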